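A single bond between a carbonyl carbon and an amide nitrogen is what turns here, in a pair of molecules read side by side: `s1cc[c:3](C(=O)OCC(Cl)(Cl)Cl)[c:8]1[NH:2][C:5](=[O:6])[C@@H:7]1[CH2:1]CCN1`, case A, and `c1cc(c[c:12]([cH:16]1)[NH:11][C:14](=[O:9])[c:15]1[cH:10]ccs1)NC(=O)c1c(cccc1)OC`, case B. Each shows a rotation about the carbon-nitrogen bond in an N-aryl amide. The axis is C5-N2 in the first drawing and C14-N11 in the second. OrbMol v2 (a neural network potential) provided energies and geometries. At the moving part the drawings share a plan: each nitrogen carries a hydrogen, an aromatic ring carbon and the carbonyl carbon, and the carbonyl oxygen sits on the carbon end of the axis.

The partners on that axis differ. In case A, N2 holds a thiophene ring at C8, the ring carbon bonded to sulfur, and the adjacent ring carbon C3 carries a trichloroethyl ester. Its carbonyl carbon C5 is joined through C7 to a pyrrolidine ring, where C7 stands beside the ring nitrogen and bonds to C1. In case B, N11 holds a benzene ring at C12. Both ring carbons beside C12 bear hydrogen, and a second amide, with a methoxy-substituted benzene ring on its carbonyl, sits meta to C12. Its carbonyl carbon C14 is joined through C15 to a thiophene ring, where C15 is bonded to sulfur and to C10.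

Case A comes first, beginning with the exchange across the axis. In the form it leaves C8 of case A stands on the side of O6, and in the form it reaches H2 does. At the transition state both groups on N2 of case A lean toward O6, one on each face of the carbonyl plane. The torsion angle O6-C5-N2-H2 of case A moves from about 175° through 67° at the saddle to about -10°, and the torsion O6-C5-N2-C8 of case A moves from about 0° through -66° in the transition state to about -175°. Attention then passes to the axis bond. C5-N2 of case A reads 1.46 Å at the saddle point, against 1.37 Å in the form it leaves and 1.38 Å in the form it reaches. The angles at the amide nitrogen are next in the reading. The sum of the three bond angles at N2 of case A moves from 360° through about 345° at the saddle to 359°. Neighbouring bonds take part. The group joined through C8-N2 of case A turns as well: the twist about C8-N2 (zero when flat) of case A reads about 35° in the transition state, against about 0° in the form it leaves and about 25° in the form it reaches. C5-C7 of case A turns as well on the way: the torsion angle N2-C5-C7-C1 of case A moves from about 70° through 78° in the transition structure to about -165°. C5-C7 of case A moves from 1.51 Å through 1.50 Å in the transition structure to 1.52 Å.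

Case B passes through the same sequence of points. C12 and H11 of case B trade places: C12 is on the side of O9 in the form it leaves, H11 in the form it reaches. At the saddle point C12 and H11 of case B straddle the carbonyl plane and lean toward O9. In the form it leaves the torsion angle O9-C14-N11-H11 of case B is about 165°, at the transition state 71°, in the form it reaches about 5°, and the dihedral angle O9-C14-N11-C12 of case B reads -59° at the saddle point, against about 0° in the form it leaves and about -155° in the form it reaches. The bond lengths at the carbonyl carbon can be read together. C14-N11 of case B reads 1.45 Å at the transition state, against 1.37 Å in the form it leaves and 1.38 Å in the form it reaches. C14-O9 of case B reads 1.20 Å at the transition state, against 1.21 Å in the form it leaves and 1.22 Å in the form it reaches. At the transition state the sum of the three bond angles at N11 of case B comes to about 340°; it is 358° in the form it leaves and 357° in the form it reaches. The ring on nitrogen and the ring on the carbonyl each have their own axis. A turn about C12-N11 of case B comes with the motion: the twist about C12-N11 (zero when flat) of case B is about 35° in the form it leaves, about 35° at the transition state and about 30° in the form it reaches. A turn about C14-C15 of case B comes with the motion: the tilt about C14-C15, counted from flat, of case B is about 20° in the form it leaves, about 0° at the saddle point and about 30° in the form it reaches.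

The energies stand last, after the geometry. Barriers count from the first minimum, as gas-phase electronic energy. The rotations cross a barrier of 16.1 kcal/mol for case A and a 10.6 kcal/mol barrier for case B. Each barrier comes from one starting conformer only. The step of case A ends 4.7 kcal/mol above its start, and counted from the start, the final form of case B is 1.1 kcal/mol higher. The same summits give a return barrier of case A of 11.4 kcal/mol and a barrier of 9.5 kcal/mol for the way back of case B. Case B passes over a barrier 5.5 kcal/mol lower than that of case A. The drawings list what distinguishes the pair: the ring on nitrogen, the group on the carbonyl carbon, and the ester beside C8. These are different molecules, so a gap in barrier need not come from the axis alone. The carbonyl oxygen served as the reference for every torsion given here about the amide axis. One transition state was found per molecule, and others may exist. All of these values share a single origin. The potential mimics ωB97M-V in def2-TZVPD.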